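`C[C:3](C)=[CH:4]O.N=[C:8]=[O:9]`

The bonds of this step change in a ring of four atoms at the saddle point: C3, C4, O9 and C8. The reaction as drawn is `C[C:3](C)=[CH:4]O.N=[C:8]=[O:9]>>[H]/N=[C:8]1/[O:9][C@@H:4](O)[C:3]1(C)C`. A class here gathers steps in which the same bonds change; in this step a carbon-carbon bond forms, a carbon-oxygen bond forms, a carbon-carbon double bond becomes a single bond and a carbon-oxygen double bond becomes a single bond; its fellow members are steps that start from two molecules, from a public data set, recomputed here. For the class it counts which bonds change and which of them share an atom, nothing else in the molecules; no member has more than 10 non-hydrogen atoms.

One molecule is an enol. Its double bond runs between C3 and C4. C3 carries two methyl groups, and C4 carries one hydrogen and the hydroxyl group. The other molecule is isocyanic acid, a chain of nitrogen, C8 and O9, with one hydrogen on the nitrogen. C8 stands in the middle with a double bond to each neighbour, and O9 is a terminal oxygen. Two new bonds join the molecules: C3-C8 forms between the methyl-bearing carbon of the enol and the central carbon of its partner, and C4-O9 forms between the hydroxyl-bearing carbon and the terminal oxygen. C3-C4 drops to a single bond, and C8-O9 drops to a single bond. The product is a four-membered ring of three carbons and one oxygen. In it C3 is a quaternary carbon, C4 bears its hydrogen and hydroxyl group beside the ring oxygen, and C8 bears the nitrogen outside the ring through a double bond.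

The two barriers told here count from the separated molecules; in this class two molecules meet at the saddle point; all at B3LYP-D3(BJ)/def2-SVP in the gas phase, the geometries and harmonic frequencies too. A barrier with zero-point energy is the electronic barrier plus the change in the energy that vibrations retain at absolute zero. This step has an electronic barrier of 37.7 kcal/mol; with zero-point energy it stands at 39.9 kcal/mol: a correction of +2.2 kcal/mol. 181 steps counted for the class: a median correction of +1.0 kcal/mol, four in five between +0.1 kcal/mol and +2.0 kcal/mol; this step's correction lies over that range. With 1.0 kcal/mol added, the electronic barrier met the barrier with zero-point energy within 1.0 kcal/mol in at least four of five counted steps; the same serves for a further step of the class. This step's own sum, 38.7 kcal/mol, misses the computed 39.9 kcal/mol by 1.2 kcal/mol: outside the margin.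

How often such an estimate holds was counted on some computed cases of the class; for further cases it may hold less often.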